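In `N[C:5](=O)[OH:6].C=C(C)[CH2:8]O>>C=C(C)[CH:8](O)[C:5](N)=O.[OH2:6]`, what becomes of the bonds C8-C5, H8-O6, C8-H8 and C5-O6, and what barrier belongs to the step in each of two calculations?

The class of this step gathers steps that start from two molecules, drawn from a public data set and recomputed alike, in each of which, as here, a carbon-carbon bond forms, a hydrogen-oxygen bond forms, a carbon-hydrogen bond breaks and a carbon-oxygen bond breaks. In the steps of one class the same bonds change and the same ones share an atom; the members have at most 10 non-hydrogen atoms.

C8-C5 and H8-O6 are the bonds to be made, C8-H8 and C5-O6 the bonds to be broken. One molecule, `N[C:5](=O)[OH:6]`, is carbamic acid. Its carbon C5 carries an amino group, a carbonyl oxygen and the hydroxyl oxygen O6, and it bears no hydrogen. The other molecule, `C=C(C)[CH2:8]O`, is methallyl alcohol. Its carbon C8 is a methylene carbon that carries a hydroxyl group, the hydrogen H8, one further hydrogen and an alkene carbon, and that alkene carbon bears a methyl group and a methylene end. C5 exchanges O6 for C8, C8 exchanges H8 for C5, and O6 takes up H8. At the saddle point the reacting atoms C8, C5, O6 and H8 form a ring of four atoms. New in `C=C(C)[CH:8](O)[C:5](N)=O` is the bond C8-C5: C8 now bears the hydroxyl group, one hydrogen, the alkene carbon and C5, and C5 now heads an amide group. O6, with its own hydrogen and the former H8, is the oxygen of `O`.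

Counted from the separated molecules: electronic energies, gas phase, geometries from B3LYP-D3(BJ)/def2-SVP throughout. The barrier of this step: 81.0 kcal/mol at B3LYP/def2-SVP; 74.9 kcal/mol at B3LYP-D3(BJ)/def2-SVP; the move, -6.1 kcal/mol. For that change the class's median is -5.5 kcal/mol over 72 steps computed alike; eight of ten lie between -7.0 kcal/mol and -4.1 kcal/mol; this step lies inside that span. A next step of this class computed alike: its barrier at B3LYP/def2-SVP plus the class's median, give or take 1.5 kcal/mol, is what to expect at B3LYP-D3(BJ)/def2-SVP: it held in eight of ten or more of these steps. Two distances for this step: 6.1 kcal/mol between its barriers at B3LYP/def2-SVP and at B3LYP-D3(BJ)/def2-SVP as they stand, 0.6 kcal/mol once the median is added (75.5 kcal/mol): the latter is within the allowance. This step belongs to the 72 steps counted.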